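Note to self on this one. Start at the reactant end of the path, every bond still as drawn: the molecule is `C[C:5](=O)[C@@:9]1(C)[CH:7]=[CH:1][C:4](Cl)=[CH:8]1`, and the other end of the path is `C[C:5](=O)[C@@H:7]1[C:9](C)=[CH:8][C:4](Cl)=[CH:1]1`. As drawn, from left to right, this step is a [1,5]-sigmatropic shift of an acyl group around a cyclopentadiene ring.

Read the reactant ring atom by atom. It has five members: C9, C7, C1, C4 and C8, closing back onto C9. C9 is the only ring carbon with four single bonds, and it carries two groups outside the ring: a methyl group and the acetyl group, attached through its carbonyl carbon C5. The rest of the ring is unsaturated, with double bonds at C7-C1 and C4-C8 and the single bond C1-C4 between them. C7, C1 and C8 carry one hydrogen each, and C4 carries the chlorine.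

Now the product. The ring has the same five atoms in the same sequence, but the ring carbon with four single bonds is now C7, which carries its hydrogen and the acetyl group, attached through C5. C9 keeps its methyl group and is now a doubly bonded ring carbon. C4 keeps its chlorine.

What has to change between the two ends? The acetyl group goes from C9 to its ring neighbour C7, so C5-C9 breaks and C5-C7 forms. That is one bond formed and one broken, and C5 keeps its methyl group and its carbonyl oxygen. Inside the ring the double bonds move round: C9-C8 rises to a double bond, C1-C4 rises to a double bond, C7-C1 drops to a single bond and C4-C8 drops to a single bond. Four ring bonds change order; the fifth, between C9 and C7, is drawn single at both ends.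

What sits at the reacting atoms? The carbon the acetyl group departs from, C9, bears the methyl group; the carbon it arrives at, C7, bears a hydrogen. Their other ring neighbours, C8 and C1, each bear a hydrogen. C4, with the chlorine, lies two bonds from C9 by way of C8 and two bonds from C7 by way of C1. C9 in the reactant and C7 in the product are each drawn as stereocentres.

A bond's progress is the share made of its change in Wiberg bond order from end to end of the path; the energies, electronic, in the gas phase, at B3LYP-D3(BJ)/def2-SVP, count from the minimum at the reactant end of the path. This step's barrier is 22.4 kcal/mol and its reaction energy -3.1 kcal/mol. The saddle point has C5-C7 at 1.98 Å (bond order 0.38) and C5-C9 at 1.99 Å (bond order 0.37). The 138 steps of its class, computed alike, have a median of 50% for how far the two forming and breaking bonds have come at the saddle point, and eight of ten lie between 48% and 52%; here it is 49% on the mean: this step lies at the lower edge of that span, within a point of its end. Cut in two at their median reaction energy, -1.4 kcal/mol, these steps part so: the half with the lower reaction energies has its saddle points at a median of 49%, the other half at 51%: in this class the bonds have come less far at the saddle points of the steps with the lower reaction energies; this step is of the half with the lower reaction energies. Its class beside two others computed alike, in the order of their median reaction energies; each gives that median and the median of how far the bonds have come at the saddle points: a 1,3-dipolar cycloaddition of a nitrone to an alkyne, 229 steps: -43.2 kcal/mol, 31%; a transfer of two hydrogens from an amine borane to a carbonyl group, 151 steps: -16.4 kcal/mol, 38%; this step's class, 138 steps: -1.4 kcal/mol, 50%. A next step of this step's class has 2 points to allow for around the class's median: eight of ten or more of its steps keep within that; less far the lower that next step's reaction energy.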